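What did the forecaster have in hand? It had the structures, the bonds that change, the level and the medium, and it had none of the numbers of the calculation. The step is drawn as `C([C@]1(CCc2c1[cH:1][cH:4][c:6](O)c2)Cc1ccc(c(c1)C)O)#N.[CH3:9]>>c1(ccc(O)c(C)c1)C[C@@]1(CCC2C=[C:6]([C@H:4]([CH3:9])[CH:1]C1=2)O)C#N`. In the substrate, C4 is a ring carbon bearing one hydrogen, set between C1 and C6, and C6 carries the hydroxyl group. The methyl radical brings C9, and C4-C9 is the one bond that forms. In the product, C4-C1 and C6-C4 are drawn as single bonds.

What happens here is an addition of a small carbon radical to a carbon of a six-membered aromatic ring.

What has to be known about such a step? The height of its barrier comes high on the list, and structures alone give no figure for it. The forecaster reasoned from the enthalpic barrier for methyl radical addition to plain benzene. It thought the hydroxyl group would lower that value slightly, since a nearly neutral radical should feel the group only weakly. The hydrogen on C1 and the remote quaternary centre should add almost nothing. The forecaster argued that two fragments becoming one should add an entropy penalty, because the methyl radical would give up its translational and rotational freedom.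

And how long should the forming bond be at the transition state? The forecaster reasoned that an exothermic addition by a reactive radical should have an early transition state. It concluded that C4-C9 would be long there.

One convention has to be fixed before any energy: the zero is the separate molecules, with gas-phase free energy (Grimme's treatment of low modes, at 298 K and 1 atm). The neural network potential OrbMol v2 supplied the energies and geometries.

How high, then, is the climb? This addition has a 19.0 kcal/mol barrier. The blind forecast of 16.5 kcal/mol for the barrier lies 2.5 kcal/mol under the calculated value. One starting conformer underlies the barrier.

What separates the two sides of the step? The calculation puts a -5.1 kcal/mol reaction energy between the separated, relaxed molecules of the two sides between them.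

What happens to the two ring bonds at C4? One of them appears as C4-C1 at 1.39 Å at the start of the path, C4-C1 at 1.41 Å in the transition state and C4-C1 at 1.50 Å at the product end of the path. The other appears as C6-C4 at 1.39 Å at the reactant end, C6-C4 at 1.42 Å in the transition structure and C6-C4 at 1.50 Å in the path's last minimum.

What remains is the new bond, and two values answer for it. The optimised product has a C4-C9 separation of 1.54 Å at the end of the path. Then comes C4-C9 at 2.18 Å in the transition state. The forecast of 2.30 Å for C4-C9 is 0.12 Å longer than the calculated value. The potential was built to copy ωB97M-V/def2-TZVPD. To agree with DFT on like steps, the energy of the separated reactants was raised by four tenths of a kcal/mol.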